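Which bonds have to be made and which broken, by atom label, can be read from the reaction as drawn: `CC(C)(C)[C:9]#[N+:1][N-:7]C.CC(=O)[C:4]#[CH:8]>>CC(=O)[c:4]1[c:9](C(C)(C)C)[n:1][n:7](C)[cH:8]1`. As drawn, from left to right, this step is a 1,3-dipolar cycloaddition of a nitrile imine to an alkyne. The new bonds are C9-C4 and N7-C8, and they tie the two molecules into one ring. As drawn, no pair of atoms comes apart: C9-N1 and C4-C8 are triple bonds on the left and ring bonds on the right. The nitrile imine on the left is an open chain of three atoms, C9, N1 and N7, with N1 bearing a formal plus charge and N7 a formal minus charge. A tert-butyl group sits on C9, and a methyl group sits on N7. Its partner is a small alkyne with an acetyl group on C4 and a hydrogen on C8. The right side holds one neutral molecule, a pyrazole, whose five-membered ring runs N7, N1, C9, C4, C8 and back to N7. In that ring the tert-butyl and acetyl groups stand on neighbouring carbons, C9 and C4, while N1 carries no group and lies between N7 and C9. The comparison is of electronic energies in the gas phase; a reaction energy is the difference between the separate, relaxed molecules of the two sides; the two levels differ in how the energy is computed, not in the structures: the geometries are those of B3LYP-D3(BJ)/def2-SVP. At B3LYP/def2-SVP this step's reaction energy is -109.8 kcal/mol; at B3LYP-D3(BJ)/def2-SVP it is -118.5 kcal/mol, a shift of -8.7 kcal/mol. In this class, with 384 steps counted, shifts run from -9.7 kcal/mol to -5.3 kcal/mol in eight cases of ten, with a median of -7.7 kcal/mol; this step is among those counted and lies inside that span. For a further step of this class, take 7.7 kcal/mol off the value at B3LYP/def2-SVP, and the result estimates that step's reaction energy at B3LYP-D3(BJ)/def2-SVP; 2.4 kcal/mol is the margin, that span's farthest reach from its median; the margin is on the shift between the two levels alone, not on how accurate either level is. On this step: -109.8 kcal/mol less 7.7 kcal/mol gives -117.5 kcal/mol; the value computed at B3LYP-D3(BJ)/def2-SVP is -118.5 kcal/mol; the two values lie 1.0 kcal/mol apart, inside the margin.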